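`C1C[N+:2]([O-:6])=[CH:1]C1.N#CC[N:8]=[CH2:4]`

A cyanomethyl group sits on N8 of the imine, whose other reacting atom, C4, is a methylene end; in the nitrone, the oxygen O6 stands on N2, and C1 carries one hydrogen and a chain of three methylene groups that links it to N2. The reaction as drawn is `C1C[N+:2]([O-:6])=[CH:1]C1.N#CC[N:8]=[CH2:4]>>N#CC[N:8]1[O:6][N:2]2CCC[C@H:1]2[CH2:4]1`. As drawn, from left to right, this step is a 1,3-dipolar cycloaddition of a nitrone to an imine. This way round is one of two ways in which these two partners could add; calculation alone does not settle which way such partners take in an experiment. The left side holds two molecules. The nitrone `[O-:6][N+:2]1=[CH:1]CCC1` is a five-membered ring. Its C1-N2 bond is drawn double, with a formal positive charge on N2 and a formal negative charge on O6. The imine `[CH2:4]=[N:8]CC#N` is an open chain with a double bond between C4 and N8. The right side holds one neutral molecule, `N#CC[N:8]1[CH2:4][C@@H:1]2CCC[N:2]2[O:6]1`, in which two rings share the C1-N2 bond. Two bonds form: C1-C4 joins the methylene end of the imine to the ring carbon of the nitrone, and O6-N8 joins the nitrone oxygen to the imine nitrogen. C1-N2 drops to a single bond, and C4-N8 drops to a single bond. The new ring of the product is five-membered. In it, O6 stands between N2 and N8. C1 is a stereocentre as drawn, bonded to N2, C4, a methylene carbon and hydrogen. Each reaction energy is taken between the separate, relaxed molecules of the two sides; all energies are electronic energies in the gas phase; one set of geometries, optimised at B3LYP-D3(BJ)/def2-SVP, serves both levels. From B3LYP-D3(BJ)/def2-SVP to ωB97M-V/def2-TZVP this step's reaction energy goes from 1.5 kcal/mol to -1.5 kcal/mol; that is a shift of -3.0 kcal/mol; the reaction energy's sign turns between the two levels. In this class, with 73 steps counted, shifts run from -5.4 kcal/mol to -1.5 kcal/mol in eight cases of ten, with a median of -2.9 kcal/mol; this step is not among those counted; it lies inside that span. Given a further step of the class, the reaction energy at ωB97M-V/def2-TZVP is estimated as the one at B3LYP-D3(BJ)/def2-SVP less 2.9 kcal/mol, give or take 2.5 kcal/mol, that span's farthest reach from its median; the margin is on the shift between the two levels alone, not on how accurate either level is. For this step the rule yields 1.5 kcal/mol less 2.9 kcal/mol, that is -1.4 kcal/mol; the value computed at ωB97M-V/def2-TZVP is -1.5 kcal/mol, 0.1 kcal/mol away, inside the margin.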